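The question is which bonds change in `C[C:6]#[N+:5][C-:1](c1ccc(C#N)cc1)[CH:9]=[CH2:3]>>C[C:6]1=[N:5][C:1](c2ccc(C#N)cc2)=[CH:9][CH2:3]1`, and what barrier belongs to this step.

One bond has to be made, C6-C3, and none has to be broken outright: C6-N5 drops from a triple to a double bond, C9-C3 drops to a single bond, and C1-C9 rises to a double bond. As drawn, from left to right, this step is a 1,5-electrocyclisation of a C-vinyl nitrile ylide.

The reactant is an open chain of five heavy atoms, joined in the sequence C6, N5, C1, C9, C3. It carries a formal positive charge on N5 and a formal negative charge on C1, and these two charged atoms are directly bonded to each other. C6 is the nitrile carbon: it is triply bonded to N5 and carries a methyl group as its one substituent. C1 has three neighbours as drawn, namely N5, C9 and a carbon of the aryl ring, and it bears no hydrogen. That aryl ring is a benzene ring with a cyano group para to C1. C9 bears one hydrogen and is doubly bonded to C3, a methylene end with two hydrogens. The two ends of the chain are C6 and C3, and these are the atoms that the new bond joins. The cyano group on the aryl ring has no part in the bond changes, and no hydrogen passes from one atom to another. One molecule goes in and one comes out, with the same atoms, so reactant and product are isomers.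

The product is a neutral ring of five atoms, closed by the new C6-C3 bond, and it has no formal charges. In it C6 carries the methyl group, C1 the aryl ring, C9 its one hydrogen and C3 its two hydrogens, as a ring methylene between C9 and C6, while N5 bears no substituent.

Geometries from B3LYP-D3(BJ)/def2-SVP; on them electronic energies in the gas phase, barriers from the reactant at its lowest located minimum. From B3LYP-D3(BJ)/def2-SVP to ωB97M-V/def2-TZVP this step's barrier goes from 11.6 kcal/mol to 8.9 kcal/mol: by -2.7 kcal/mol. For that change the class's median is -2.7 kcal/mol over 39 steps computed alike; eight of ten lie between -3.3 kcal/mol and -2.3 kcal/mol; this step lies inside that span. What to allow for on a next step of this class computed alike: 0.6 kcal/mol around the barrier at B3LYP-D3(BJ)/def2-SVP with the class's median added, as in eight of ten or more of these steps. For this step too the sum came within the allowance: 8.9 kcal/mol, 0.0 kcal/mol from its barrier at ωB97M-V/def2-TZVP; with nothing added the two barriers lie 2.7 kcal/mol apart; this step is one of the 39 steps counted.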